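Start with the drawings. The diene `CS/[CH:9]=[CH:6]/[CH:5]=[CH2:2]` carries a methylthio group on C9, one of its termini, and its other terminus, C2, is a plain methylene end. The aldehyde `CCOC(=O)C[CH:8]=[O:7]` has O7 double-bonded to C8, and C8 bears one hydrogen and a methylene group that leads on to the ethyl ester. Both substituents therefore stand on carbon: sulfur on C9, the ester chain on C8.

One path as drawn: `CS/[CH:9]=[CH:6]/[CH:5]=[CH2:2].CCOC(=O)C[CH:8]=[O:7]>>CCOC(=O)C[C@H:8]1[CH2:2][CH:5]=[CH:6][C@@H:9](SC)[O:7]1`. Two new bonds close a six-membered ring with one oxygen in it. C5-C6 rises to a double bond, and C2-C5, C6-C9 and C8-O7 each drop to a single bond.

The fork comes in two layers. The meta paths form C2-C8 and C9-O7, which puts the sulfur-bearing carbon directly on the ring oxygen, as in `CCOC(=O)C[C@H:8]1[CH2:2][CH:5]=[CH:6][C@@H:9](SC)[O:7]1`. The ortho paths form C9-C8 and C2-O7, which puts the sulfur-bearing carbon next to the carbon with the ester chain, as in `CCOC(=O)C[C@H]1OCC=C[C@H]1SC`. Each of these comes in an endo and an exo version, which gives four paths: endo meta, exo meta, exo ortho and endo ortho. On all four the reacting atoms form a ring of six atoms at the transition state.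

The forecaster reasoned that the methylthio group would act as a lone-pair donor and push the larger coefficient and the nucleophilic character onto C2. It expected C8 to be the electrophilic site and O7 the electron-rich end. The forecaster argued that good matching would join C2 to C8 and O7 to C9, and that both ortho paths would lie above both meta paths. In each pair the forecaster judged that the flexible chain on C8 should give the endo arrangement small stabilization and that exo would lie below endo.

Energies now. The level is ωB97M-V/def2-TZVP//B3LYP-D3(BJ)/def2-SVP in the gas phase, the energies are given in electronic energy and a barrier is counted from the separated molecules, unless something else is named. The blind forecast that the barriers would rise in the order the exo meta path, the endo meta path, the exo ortho path and the endo ortho path holds as far as the calculation tells them apart: in rising order of the barrier in electronic energy above the separated molecules at ωB97M-V/def2-TZVP//B3LYP-D3(BJ)/def2-SVP in the gas phase: the endo meta path, 17.6 kcal/mol, and the exo meta path, 17.8 kcal/mol, about the same; the exo ortho path, 22.9 kcal/mol, and the endo ortho path, 23.3 kcal/mol, about the same.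

Take the meta pair. The barrier in electronic energy above the separated molecules at ωB97M-V/def2-TZVP//B3LYP-D3(BJ)/def2-SVP in the gas phase of the exo meta path and that of the endo meta path lie 0.2 kcal/mol apart, which counts as about the same. The endo meta path and the exo meta path lie too close to name a winner.

Across the fork, in the calculation, the barrier in electronic energy above the separated molecules at ωB97M-V/def2-TZVP//B3LYP-D3(BJ)/def2-SVP in the gas phase of the exo ortho path lies 5.3 kcal/mol above that of the endo meta path. Likewise, the barrier in electronic energy above the separated molecules at ωB97M-V/def2-TZVP//B3LYP-D3(BJ)/def2-SVP in the gas phase of the endo ortho path lies 5.7 kcal/mol above that of the endo meta path.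

For comparison, the geometry calculation itself. The meta pair shows a barrier of 11.7 kcal/mol in electronic energy above the separated molecules at B3LYP-D3(BJ)/def2-SVP in the gas phase on the endo meta path and a barrier of 10.9 kcal/mol in electronic energy above the separated molecules at B3LYP-D3(BJ)/def2-SVP in the gas phase on the exo meta path. The ortho pair shows a barrier of 15.9 kcal/mol in electronic energy above the separated molecules at B3LYP-D3(BJ)/def2-SVP in the gas phase on the exo ortho path and a barrier of 16.3 kcal/mol in electronic energy above the separated molecules at B3LYP-D3(BJ)/def2-SVP in the gas phase on the endo ortho path.

Then the product side. In rising order of the reaction energy in electronic energy between the separate, relaxed molecules of the two sides at ωB97M-V/def2-TZVP//B3LYP-D3(BJ)/def2-SVP in the gas phase: the exo meta path, -32.3 kcal/mol; the endo ortho path, -29.4 kcal/mol, and the exo ortho path, -29.3 kcal/mol, and the endo meta path, -29.0 kcal/mol, about the same.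

Now the transition states themselves. By bond order is meant the Wiberg bond order in the IAO basis, by charge the IAO charge, at B3LYP-D3(BJ)/def2-SVP.

The meta bonds come up here. C2-C8 stands at 56% of its change in bond order at the transition state of the endo meta path, and C9-O7 stands at 23% of its change in bond order. At the transition state of the endo meta path, C9-O7 is less advanced than C2-C8. C2-C8 stands at 54% of its change in bond order at the transition state of the exo meta path, and C9-O7 stands at 25% of its change in bond order. At the transition state of the exo meta path, C2-C8 is further along than C9-O7. In terms of position, the transition state of the endo meta path is early, and the transition state of the exo meta path is early.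

Over to the ortho bonds. C9-C8 stands at 46% of its change in bond order at the transition state of the endo ortho path, and C2-O7 stands at 44% of its change in bond order. C9-C8 stands at 46% of its change in bond order at the transition state of the exo ortho path, and C2-O7 stands at 42% of its change in bond order. In terms of position, the transition state of the endo ortho path is central, and the transition state of the exo ortho path is central.

Charges next, on the two diene termini and on C8. The calculation places -0.30 e on C2 at the transition state of the endo meta path, -0.14 e on C9 and 0.18 e on C8. Its exo partner has -0.30 e on C2 at the transition state of the exo meta path, -0.14 e on C9 and 0.17 e on C8. The ortho pair has -0.27 e on C9 at the transition state of the exo ortho path, -0.12 e on C2 and 0.16 e on C8, then -0.26 e on C9 at the transition state of the endo ortho path, -0.12 e on C2 and 0.16 e on C8.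

That leaves the oxygen. In rising order of the charge on O7 at the transition state: the endo meta path, -0.52 e, and the exo meta path, -0.52 e, about the same; the exo ortho path, -0.44 e, and the endo ortho path, -0.43 e, about the same.

Does the charge on O7 at the transition state go along with the barrier here?

Among the four paths, in every pair that differs in both, the lower barrier in electronic energy above the separated molecules at ωB97M-V/def2-TZVP//B3LYP-D3(BJ)/def2-SVP in the gas phase goes with the more negative charge on O7 at the transition state.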